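Which bonds have to be made and broken in `C[C:1]#[N+:6][S-:2].C[C:3](C)=[CH:5]c1ccco1>>C[C:1]1=[N:6][S:2][C:3](C)(C)[C@H:5]1c1ccco1`? Two new bonds form: C1-C5 and S2-C3. C5-C3, drawn double in the alkene, drops to a single bond. C1-N6, drawn triple on the left, is drawn double on the right. Does any bond break outright? None does, as drawn.

Now read the atoms, one by one. C1 carries a methyl group, N6 carries the formal plus charge and S2 the formal minus charge. On the other molecule, C3 bears two methyl groups, and C5 bears one hydrogen and the furan ring. On the right, C1, N6, S2, C3 and C5 make a ring of five atoms, and the formal charges are gone.

As drawn, from left to right, this step is a 1,3-dipolar cycloaddition of a nitrile sulfide to an alkene.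

You have the structures, so what do you ask of them? How high is the saddle point above the two molecules on the left? And how far does that number differ from one level of theory to another?

Here is the setup. The saddle point and the minima on both sides were optimised at B3LYP-D3(BJ)/def2-SVP, and every other level you meet today is a single point on those geometries. Energies are given in electronic energy at B3LYP-D3(BJ)/def2-SVP in the gas phase, unless something else is named, and a barrier is counted from the separated molecules.

Start with the level that found the geometries. The calculation gives a barrier of 7.6 kcal/mol in electronic energy above the separated molecules at B3LYP-D3(BJ)/def2-SVP in the gas phase. For the step from one side to the other, it has a -38.7 kcal/mol reaction energy in electronic energy between the separate, relaxed molecules of the two sides at B3LYP-D3(BJ)/def2-SVP in the gas phase.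

Which level do you take next? Look at the names: the next one differs from the level you just saw in its basis set alone. There you find a barrier of 10.3 kcal/mol in electronic energy above the separated molecules at B3LYP-D3(BJ)/def2-TZVP//B3LYP-D3(BJ)/def2-SVP in the gas phase. The step as a whole comes out with a -35.3 kcal/mol reaction energy in electronic energy between the separate, relaxed molecules of the two sides at B3LYP-D3(BJ)/def2-TZVP//B3LYP-D3(BJ)/def2-SVP in the gas phase. Set against B3LYP-D3(BJ)/def2-SVP, B3LYP-D3(BJ)/def2-TZVP//B3LYP-D3(BJ)/def2-SVP raises the barrier, counted from the separated molecules, by 2.8 kcal/mol, both in electronic energy in the gas phase.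

Now keep that basis set and change the name in front of it. Two levels remain. Start with PBE0-D3(BJ)/def2-TZVP, where you find a barrier of 9.2 kcal/mol in electronic energy above the separated molecules at PBE0-D3(BJ)/def2-TZVP//B3LYP-D3(BJ)/def2-SVP in the gas phase. The step as a whole has a -45.4 kcal/mol reaction energy in electronic energy between the separate, relaxed molecules of the two sides at PBE0-D3(BJ)/def2-TZVP//B3LYP-D3(BJ)/def2-SVP in the gas phase. Set against B3LYP-D3(BJ)/def2-SVP, PBE0-D3(BJ)/def2-TZVP//B3LYP-D3(BJ)/def2-SVP raises the barrier, counted from the separated molecules, by 1.7 kcal/mol, both in electronic energy in the gas phase.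

That leaves ωB97X-D/def2-TZVP, with a barrier of 14.1 kcal/mol in electronic energy above the separated molecules at ωB97X-D/def2-TZVP//B3LYP-D3(BJ)/def2-SVP in the gas phase. For the step as a whole you read a -43.2 kcal/mol reaction energy in electronic energy between the separate, relaxed molecules of the two sides at ωB97X-D/def2-TZVP//B3LYP-D3(BJ)/def2-SVP in the gas phase. Set against B3LYP-D3(BJ)/def2-SVP, ωB97X-D/def2-TZVP//B3LYP-D3(BJ)/def2-SVP raises the barrier, counted from the separated molecules, by 6.6 kcal/mol, both in electronic energy in the gas phase.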